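Start with the ring of atoms where the bonds change: at the saddle point six reacting atoms make it up, and they are the labelled carbons in `CC(=O)O/[CH:7]=[CH:5]/[C:8](C)=[CH2:2].N#C[C:3]#[CH:4]>>CC(=O)O[C@H:7]1[CH:5]=[C:8](C)[CH2:2][C:3](C#N)=[CH:4]1`. As drawn, from left to right, this step is a Diels-Alder reaction with an alkyne as the dienophile.

The diene is `[CH2:2]=[C:8](C)/[CH:5]=[CH:7]/OC(C)=O`. Its four-carbon chain runs C2, C8, C5, C7. C2 is a methylene end, C8 carries the methyl group, C5 carries one hydrogen, and C7 carries one hydrogen and the oxygen of the acetoxy group. As drawn, C2-C8 and C5-C7 are double bonds and C8-C5 is a single bond, with the acetoxy oxygen and C8 trans across C5-C7.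

The alkyne is `[CH:4]#[C:3]C#N`, cyanoacetylene. C3 carries the cyano group, C4 carries one hydrogen, and C3-C4 is the triple bond.

Now the pairing, as drawn: the methylene end C2 meets the cyano-bearing C3, and the acetoxy-bearing C7 meets C4, the alkyne carbon with the hydrogen. Two bonds form: C2-C3 is a new bond, and C7-C4 is a new bond. In the same step, C8-C5 rises to a double bond, C2-C8 drops to a single bond, C5-C7 drops to a single bond, and C3-C4 drops from a triple to a double bond.

The product `CC(=O)O[C@H:7]1[CH:5]=[C:8](C)[CH2:2][C:3](C#N)=[CH:4]1` has a new six-membered carbon ring. C7 is now a saturated ring carbon with the acetoxy group and one hydrogen, drawn with a defined configuration. C2 is a ring methylene between C8 and C3, and the cyano group stands on a ring double bond.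

Both barriers count from the separated molecules, at B3LYP-D3(BJ)/def2-SVP, with geometries and harmonic frequencies of that level, as ideal gases at 298.15 K and 1 atm each; in this class two molecules meet at the saddle point. A Gibbs free energy of activation adds to the electronic barrier the changes in zero-point energy, thermal enthalpy and, times minus the temperature, entropy. In electronic energy 13.7 kcal/mol, in free energy 25.1 kcal/mol: this reaction's correction comes to +11.4 kcal/mol. By itself the entropy term is +11.5 kcal/mol: two molecules that moved freely are one unit at the saddle point, and that motion is now vibration. 78 reactions of the class are counted: their median correction is +12.2 kcal/mol, and four of five run from +11.3 kcal/mol to +12.6 kcal/mol; here it lies inside that range. For a further reaction of the class: its electronic barrier plus 12.2 kcal/mol, margin 0.9 kcal/mol: enough in at least four of five counted reactions. 13.7 kcal/mol plus 12.2 kcal/mol makes 25.9 kcal/mol; computed: 25.1 kcal/mol; the gap, 0.8 kcal/mol, lies inside the margin.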